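`CO[C:5](=[CH2:7])/[CH:3]=[CH:1]/C.CCOC(=O)[C:6]#[CH:9]`

Start with what is drawn. One molecule has a methoxy group on C5, with the methylene end C7 doubly bonded to C5 and the chain running on through C3 to C1, which carries a methyl group. The other molecule has an ethyl ester on C6, one carbon of a triple bond, while C9 at the other end of that triple bond carries only a hydrogen. Drawn in full, the reaction is `CO[C:5](=[CH2:7])/[CH:3]=[CH:1]/C.CCOC(=O)[C:6]#[CH:9]>>CCOC(=O)[C:6]1=[CH:9][CH2:7][C:5](OC)=[CH:3][C@H:1]1C`. Two new bonds form, C7-C9 and C1-C6, and at the transition state the reacting atoms make a ring of six atoms. Across the arrow, C7-C5 and C3-C1 each drop to a single bond, C6-C9 drops from a triple to a double bond and C5-C3 rises to a double bond.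

The step drawn here, read from left to right, is a Diels-Alder reaction with an alkyne as the dienophile. Turning an acyl group about its bond to the alkyne carbon can give more than one saddle point, and only one of them is given here, so its barrier is not shown to be the lowest; in a check of twelve reactions of ester and ketone alkynes (b3lyp-d3bj with def2-svp, three starts each, one group turned) two or three were found, the next about as high as the lowest on ten.

From these structures the forecaster reasoned that the methoxy group should push electron density onto C7 and that the ester should pull it away from C9. It reasoned that C7-C9 would pair the most nucleophilic diene carbon with the most electrophilic alkyne carbon. The forecaster expected this pairing to lower the barrier relative to a plain hydrocarbon cycloaddition. It expected an alkyne to be somewhat less reactive than the corresponding alkene, and it assumed that the diene would pay a little to adopt the s-cis form. On the energy of the whole step, the forecaster reasoned that two pi bonds would give way to two new sigma bonds. It expected an alkyne cycloaddition to release more energy than an alkene one, and it expected a downhill step with no entropy penalty counted.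

So how high is the climb? To compare like with like from here on, unless something else is named, barriers are counted from the separated molecules and given in electronic energy, in the gas phase, at ωB97M-V/def2-TZVP//B3LYP-D3(BJ)/def2-SVP. The calculation gives the step a barrier of 18.7 kcal/mol at ωB97M-V/def2-TZVP//B3LYP-D3(BJ)/def2-SVP in the gas phase, in electronic energy, above the separated molecules. On barrier height, the blind forecast of 21.0 kcal/mol for the barrier in electronic energy above the separated molecules at ωB97M-V/def2-TZVP//B3LYP-D3(BJ)/def2-SVP in the gas phase lies 2.3 kcal/mol over the calculated value.

Any chemist reading this will ask how much hangs on the method. Keeping the structures of the saddle point and of the minima on both sides as B3LYP-D3(BJ)/def2-SVP gave them, the barrier in electronic energy above the separated molecules in the gas phase is 10.3 kcal/mol at B3LYP-D3(BJ)/def2-SVP, 8.8 kcal/mol at B3LYP-D3(BJ)/6-31G(d), 18.1 kcal/mol at M06-2X/def2-TZVP, 16.9 kcal/mol at ωB97X-D/6-311+G(d,p) and 18.7 kcal/mol at ωB97M-V/def2-TZVP. Each of the other levels can then be set against the one that made the geometries. In electronic energy in the gas phase, the change from B3LYP-D3(BJ)/def2-SVP to B3LYP-D3(BJ)/6-31G(d)//B3LYP-D3(BJ)/def2-SVP lowers the barrier, counted from the separated molecules, by 1.5 kcal/mol. Next, in electronic energy in the gas phase, the change from B3LYP-D3(BJ)/def2-SVP to M06-2X/def2-TZVP//B3LYP-D3(BJ)/def2-SVP raises the barrier, counted from the separated molecules, by 7.8 kcal/mol. Then, in electronic energy in the gas phase, the change from B3LYP-D3(BJ)/def2-SVP to ωB97X-D/6-311+G(d,p)//B3LYP-D3(BJ)/def2-SVP raises the barrier, counted from the separated molecules, by 6.6 kcal/mol.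

Solvent comes last. At B3LYP-D3(BJ)/def2-SVP, in electronic energy, a conductor-like polarizable continuum model of toluene in place of the gas phase moves the barrier, counted from the separated molecules, by 0.4 kcal/mol: the two values count as about the same. With the second model, at B3LYP-D3(BJ)/def2-SVP, in electronic energy, the SMD (solvation model based on density) continuum model of toluene in place of the gas phase moves the barrier, counted from the separated molecules, by 0.4 kcal/mol: the two values count as about the same. Turning to acetonitrile, at B3LYP-D3(BJ)/def2-SVP, in electronic energy, a conductor-like polarizable continuum model of acetonitrile in place of the gas phase moves the barrier, counted from the separated molecules, by 1.0 kcal/mol: the two values count as about the same. Switching the model there, at B3LYP-D3(BJ)/def2-SVP, in electronic energy, the SMD (solvation model based on density) continuum model of acetonitrile in place of the gas phase lowers the barrier, counted from the separated molecules, by 1.3 kcal/mol.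

That leaves where the step leads. The step shows a -60.7 kcal/mol reaction energy at ωB97M-V/def2-TZVP//B3LYP-D3(BJ)/def2-SVP in the gas phase, in electronic energy, between the minima at the two ends of the path. The geometry level shows a -61.3 kcal/mol reaction energy at B3LYP-D3(BJ)/def2-SVP in the gas phase, in electronic energy, between the minima at the two ends of the path. The separated molecules show a -69.2 kcal/mol reaction energy at ωB97M-V/def2-TZVP//B3LYP-D3(BJ)/def2-SVP in the gas phase, in electronic energy, between the separate, relaxed molecules of the two sides. The blind forecast of -42.0 kcal/mol for the reaction energy in electronic energy between the separate, relaxed molecules of the two sides at ωB97M-V/def2-TZVP//B3LYP-D3(BJ)/def2-SVP in the gas phase lies 27.2 kcal/mol over the calculated value.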